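We start with what the forecaster has on the board: the two structures, the bonds that change, the level, the medium and the question asked. No energy stands there, no distance and no bond order from any calculation, and everything has to be reasoned from the drawing. We write the step out as `c1ccc(C[SiH2:6][CH2:1][C:2]#[N:4])cc1>>c1ccc(C[SiH2:6][N:4]=[C:2]=[CH2:1])cc1`. As drawn, from left to right, this step is a 1,3 shift of silicon from carbon to nitrogen in alpha-silyl nitriles.

Let us read it from left to right. On the left, Si6 carries a benzyl group and two hydrogens, and it is joined to the methylene carbon C1. C1 carries the cyano group, with C2 triply bonded to N4. On the right, Si6 stands on N4, and the chain runs from N4 through C2 to C1 with double bonds along it, closing in a methylene end at C1. So Si6-C1 breaks and Si6-N4 forms. C1-C2 rises to a double bond, and C2-N4 drops to a double bond. The benzyl group and the two hydrogens on silicon stay where they are drawn.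

What would somebody reason from this much? The forecaster pictured one concerted shift. The forecaster pictured a transition state with silicon loosely bound to both C1 and N4. It reasoned that silicon would tolerate this bridging because it could expand its coordination and because its bonds would be long and polarizable. The forecaster judged that both changing bonds would be only partly developed at that point. It expected each to be stretched beyond its equilibrium value, and it guessed a definite distance for each. The forecaster expected a central transition state because the bridging geometry would be nearly symmetric. The forecaster reasoned that the barrier would have to pay for partial disruption of a strong silicon-carbon bond and for bending of the linear cyano group. It guessed a single figure for that barrier.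

With those expectations on the left of the board, we turn to the calculation and write its results on the right, beginning with the energies. Unless something else is named, barriers are counted from the reactant at its lowest located minimum and given in free energy (harmonic, 1 M), in the gas phase, at ωB97M-V/def2-TZVP//B3LYP-D3(BJ)/def2-SVP. For the overall step the calculation has a reaction energy of 9.4 kcal/mol between the reactant and the product, each at its lowest located minimum, in free energy (harmonic, 1 M) at ωB97M-V/def2-TZVP//B3LYP-D3(BJ)/def2-SVP in the gas phase. How high is the pass between the two ends? For the pass itself we write down a barrier that comes to 53.0 kcal/mol above the reactant at its lowest located minimum, in free energy (harmonic, 1 M) at ωB97M-V/def2-TZVP//B3LYP-D3(BJ)/def2-SVP in the gas phase. The blind forecast of 36.0 kcal/mol for the barrier in free energy (harmonic, 1 M) above the reactant at its lowest located minimum at ωB97M-V/def2-TZVP//B3LYP-D3(BJ)/def2-SVP in the gas phase came out 17.0 kcal/mol too low.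

Now the distances, beginning with the bond that breaks. On this bond the optimised structures have an Si6-C1 distance of 1.92 Å at the reactant end of the path and an Si6-C1 distance of 2.49 Å at the transition state. The forecast of 2.20 Å for Si6-C1 came out 0.29 Å too short.

We go on to the bond that forms. Here the optimised structures have an Si6-N4 distance of 1.76 Å at the product end of the path and an Si6-N4 distance of 2.16 Å at the transition state. The forecast of 2.10 Å for Si6-N4 came out 0.06 Å too short, which counts as a hit.

Next we turn from distances to charges and bond orders. The bond orders are of Wiberg's kind, in the IAO basis and the charges are IAO charges, at B3LYP-D3(BJ)/def2-SVP. The atom on the move has 0.82 e on Si6 at the reactant end of the path and 0.99 e on Si6 at the transition state. The atom it leaves has -0.55 e on C1 at the reactant end of the path and -0.51 e on C1 at the transition state. The atom it moves toward has -0.26 e on N4 at the reactant end of the path and -0.39 e on N4 at the transition state.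

Then the bonds at the saddle point. Around silicon we write down Si6-N4 with a bond order of 0.25 and Si6-C1 with a bond order of 0.23. Along the chain we write C1-C2 with a bond order of 1.36 and C2-N4 with a bond order of 2.27. The motion across the saddle point has a single imaginary frequency of 470i cm-1. Of the stretching of the two forming and breaking bonds in the imaginary mode, Si6-N4 makes up 51%, and of the stretching of the two forming and breaking bonds in the imaginary mode, Si6-C1 makes up 49%.

How far has each bond come? Si6-N4 has made 27% of its change in bond order at the transition state, and Si6-C1 has made 75% of its change in bond order. At the transition state, Si6-N4 is less advanced than Si6-C1. Along the path the bonds change in one stage. On average the two forming and breaking bonds stand at 51% of their change in bond order at the transition state. The blind forecast that the transition state would be central holds: the saddle point is central.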